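`C=C/[CH:5]=[N+:1](/C)[O-:6].C/[CH:2]=[CH:4]/C(F)(F)F>>C=C[C@@H:5]1[N:1](C)[O:6][C@H:2](C)[C@H:4]1C(F)(F)F` is the trifluoromethyl member, and `C=C/[CH:5]=[N+:1](/C)[O-:6].CO/[CH:4]=[CH:2]/C>>C=C[C@H:5]1[N:1](C)[O:6][C@@H:2](C)[C@@H:4]1OC` is the methoxy member. The two reactions shown share their class: either one, taken from left to right as drawn, is a 1,3-dipolar cycloaddition of a nitrone to an alkene.

The nitrone on the left-hand side is the same in both reactions: C5 is doubly bonded to N1, N1 bears a formal positive charge and a single bond to O6, and O6 bears a formal negative charge. Beside it stands an alkene with the double bond C4-C2 and a methyl group on C2, again in both. The right-hand side of each reaction is a single molecule, a five-membered ring running C5, N1, O6, C2, C4 and back to C5, with the formal charges gone. Two bonds are new there: C5-C4 forms, joining the nitrone carbon to one alkene carbon, and O6-C2 forms, joining the nitrone oxygen to the other. Of the double bonds, C5-N1 drops to a single bond and C4-C2 drops to a single bond. The one group that is changed is the substituent on C4: the trifluoromethyl member has a carbon with three fluorine atoms there, the methoxy member an oxygen with a methyl group. On both sides the group sits directly on C4, an atom whose bonds change: an end of the double bond on the left-hand side, an end of the new bond C5-C4 on the right-hand side.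

Which member has the lower, that is the more negative, reaction energy is said only for differences above 1.0 kcal/mol; structures are not part of the comparison: reactants and products are those optimised at B3LYP-D3(BJ)/def2-SVP for both levels; neither the kind of energy nor the medium changes: each number is an electronic reaction energy in the gas phase; for both members the reaction energy is taken between the separate, relaxed molecules of the two sides, right-hand side less left-hand side. At B3LYP-D3(BJ)/def2-SVP the reaction energy of the trifluoromethyl member is -25.9 kcal/mol and that of the methoxy member -19.9 kcal/mol, so that the trifluoromethyl member lies 6.0 kcal/mol lower. For the reaction energy at B3LYP-D3(BJ)/def2-TZVP the calculation returns -17.3 kcal/mol for the trifluoromethyl member and -13.6 kcal/mol for the methoxy member: the trifluoromethyl member is lower in reaction energy by 3.7 kcal/mol. On paper, the methoxy member's reaction forwards and the trifluoromethyl member's backwards add up to an exchange, whose energy is the methoxy member's reaction energy less the trifluoromethyl member's. As the level changes, the trifluoromethyl member's reaction energy shifts by +8.6 kcal/mol, the methoxy member's by +6.3 kcal/mol; with its sign, the difference is +6.0 kcal/mol before and +3.7 kcal/mol after the change, 2.3 kcal/mol apart. In this class, where 542 pairs of 654 reactions are counted, a pair's difference changes by a median of 0.6 kcal/mol, against 7.4 kcal/mol for a reaction energy alone, both as sizes; in eight pairs out of ten the change is 1.2 kcal/mol or less; a lower member can be named at B3LYP-D3(BJ)/def2-SVP in 389 pairs: at B3LYP-D3(BJ)/def2-TZVP the same member is lower in 358, the other in none, and the call is too close in 31; this pair is one of the pairs counted for the class. For a pair of the class that was not counted, take the difference as it stands at B3LYP-D3(BJ)/def2-SVP and use that value at B3LYP-D3(BJ)/def2-TZVP: eight pairs out of ten stay within 1.2 kcal/mol; the lower member stays the lower in 358 of 389 pairs that can be ranked; one reaction energy alone shifts by 7.4 kcal/mol in the median, at least double the 0.6 kcal/mol of a difference; whether either level is right in itself, these counts do not say. This pair's own difference changes by 2.3 kcal/mol between the two settings, outside the rule's 1.2 kcal/mol; the ranking is the same both times: the trifluoromethyl member lies lower at B3LYP-D3(BJ)/def2-SVP and at B3LYP-D3(BJ)/def2-TZVP.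

How often such an estimate holds was counted on some computed cases of the class; for further cases it may hold less often.

With the geometries unchanged, a better level, ωB97M-V/def2-TZVP, gives reaction energies of -31.6 kcal/mol for the trifluoromethyl member and -27.3 kcal/mol for the methoxy member.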